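In `C[N:5]=[N+:9]=[N-:7].c1cc([C:4]#[CH:6])co1>>C[n:5]1[n:9][n:7][cH:6][c:4]1-c1ccoc1`, two bonds have to be made, N5-C4 and N7-C6. N5-N9, N9-N7 and C4-C6 stay in place as links of the product `C[n:5]1[n:9][n:7][cH:6][c:4]1-c1ccoc1`, where N5, N9, N7, C6 and C4 make up a ring of five atoms, with the methyl group on N5 and the oxygen-containing ring on C4. As drawn, from left to right, this step is a 1,3-dipolar cycloaddition of an azide to an alkyne.

How high is the barrier of this saddle point? What becomes of that number when the kind of energy changes, and what when the level changes? Energies are given in electronic energy at ωB97M-V/def2-TZVP//B3LYP-D3(BJ)/def2-SVP in the gas phase and a barrier is counted from the separated molecules, unless something else is named. On that footing, the saddle point of this step carries a 19.5 kcal/mol barrier above the separated molecules, in electronic energy at ωB97M-V/def2-TZVP//B3LYP-D3(BJ)/def2-SVP in the gas phase.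

Vibrations enter with the zero-point correction, and the calculation then arrives at a 20.2 kcal/mol barrier above the separated molecules, in electronic energy with zero-point energy at ωB97M-V/def2-TZVP//B3LYP-D3(BJ)/def2-SVP in the gas phase. The enthalpy of activation is the difference in enthalpy between the saddle point and the separated molecules, with the thermal contributions at constant pressure included. For this step the figure is a 19.7 kcal/mol barrier above the separated molecules, in enthalpy at ωB97M-V/def2-TZVP//B3LYP-D3(BJ)/def2-SVP in the gas phase. At B3LYP-D3(BJ)/def2-SVP in the gas phase, enthalpy in place of electronic energy moves the barrier, counted from the separated molecules, by 0.2 kcal/mol: the two values count as about the same.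

The saddle point then shows a 32.2 kcal/mol barrier above the separated molecules, in free energy (harmonic, 1 atm) at ωB97M-V/def2-TZVP//B3LYP-D3(BJ)/def2-SVP in the gas phase. The treatment of the low modes is a further choice, and it brings a 32.8 kcal/mol barrier above the separated molecules, in free energy (low modes after Grimme, 1 atm) at ωB97M-V/def2-TZVP//B3LYP-D3(BJ)/def2-SVP in the gas phase. The standard state is the last choice on this path. With that choice changed, the step carries a 30.3 kcal/mol barrier above the separated molecules, in free energy (harmonic, 1 M) at ωB97M-V/def2-TZVP//B3LYP-D3(BJ)/def2-SVP in the gas phase, and the low-mode treatment beside it brings a 31.0 kcal/mol barrier above the separated molecules, in free energy (low modes after Grimme, 1 M) at ωB97M-V/def2-TZVP//B3LYP-D3(BJ)/def2-SVP in the gas phase. At B3LYP-D3(BJ)/def2-SVP in the gas phase, free energy (harmonic, 1 M) in place of electronic energy raises the barrier, counted from the separated molecules, by 10.8 kcal/mol.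

Now the geometries are kept and the level is changed. One set of structures, the saddle point and the minima on both sides as optimised at B3LYP-D3(BJ)/def2-SVP, gives a barrier in electronic energy above the separated molecules in the gas phase of 13.8 kcal/mol at B3LYP-D3(BJ)/def2-SVP, 18.6 kcal/mol at B3LYP/6-31G(d), 19.3 kcal/mol at M06-2X/6-311+G(d,p), 21.6 kcal/mol at ωB97X-D/def2-TZVP and 19.5 kcal/mol at ωB97M-V/def2-TZVP. Each of these levels can also be set against the level of the geometry itself. From B3LYP-D3(BJ)/def2-SVP to B3LYP/6-31G(d)//B3LYP-D3(BJ)/def2-SVP the barrier, counted from the separated molecules, rises by 4.8 kcal/mol; both barriers are in electronic energy in the gas phase. Next, from B3LYP-D3(BJ)/def2-SVP to M06-2X/6-311+G(d,p)//B3LYP-D3(BJ)/def2-SVP the barrier, counted from the separated molecules, rises by 5.5 kcal/mol; both barriers are in electronic energy in the gas phase. Then, from B3LYP-D3(BJ)/def2-SVP to ωB97X-D/def2-TZVP//B3LYP-D3(BJ)/def2-SVP the barrier, counted from the separated molecules, rises by 7.8 kcal/mol; both barriers are in electronic energy in the gas phase.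

The path ends in the product. The geometry's own level gives a reaction energy of -68.1 kcal/mol between the minima at the two ends of the path, in electronic energy at B3LYP-D3(BJ)/def2-SVP in the gas phase. The step has a reaction energy of -70.0 kcal/mol between the minima at the two ends of the path, in electronic energy at ωB97M-V/def2-TZVP//B3LYP-D3(BJ)/def2-SVP in the gas phase.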